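The ring in which the bonds change is the ring of six reacting atoms at the saddle point of this step: `CO[B:6](OC)[CH2:9]/[CH:3]=[CH:5]/Cl.FC(F)C[CH:1]=[O:2]>>CO[B:6](OC)[O:2][C@@H:1](CC(F)F)[C@@H:5](Cl)[CH:3]=[CH2:9]`. Going round it, one meets B6, C9, C3, C5, C1 and O2, and at the saddle point these atoms lie roughly as in the chair form of cyclohexane, not as in its boat form. The step drawn here, read from left to right, is an allylboration of an aldehyde.

On the left, boron carries two methoxy groups and the methylene carbon C9. C9 is joined to C3, and C3 is double-bonded to C5, the carbon that bears chlorine. In the second molecule, C1 is double-bonded to O2 and carries a difluoroethyl chain. Reading across to the right, C5-C1 forms between the two carbon skeletons, and B6-O2 forms between boron and the aldehyde oxygen. C9-B6 breaks. C3-C9 rises to a double bond. C5-C3 drops to a single bond, and O2-C1 drops to a single bond as well. In the product, C5 bears chlorine and is bonded to C1 and C3, and boron carries three oxygen atoms.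

How high does the saddle point lie above the separated molecules? How high above the complex of the two partners? And how far do these numbers differ from one level to another? The saddle point and the minima on both sides were optimised at B3LYP-D3(BJ)/def2-SVP, and every other level here is a single point on those geometries. The level is B3LYP-D3(BJ)/def2-SVP in the gas phase and the energies are given in electronic energy, unless something else is named; a barrier is counted from the separated molecules.

The geometry's own level gives the step a 0.1 kcal/mol barrier in electronic energy above the separated molecules at B3LYP-D3(BJ)/def2-SVP in the gas phase. The step as a whole comes with a -48.5 kcal/mol reaction energy in electronic energy between the separate, relaxed molecules of the two sides at B3LYP-D3(BJ)/def2-SVP in the gas phase. Once the partners have met, the saddle point carries a 13.2 kcal/mol barrier in electronic energy above the complex of the two partners at B3LYP-D3(BJ)/def2-SVP in the gas phase. Counted from the complex of the two partners the barrier in electronic energy at B3LYP-D3(BJ)/def2-SVP in the gas phase is 13.1 kcal/mol higher than counted from the separated molecules. The depth of the complex is no sharp number here: in a double-zeta basis close partners borrow each other's basis functions, and that lowers both the complex and the transition state by a few kcal/mol against the separated molecules.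

A change of basis set comes next, on the same geometries, and then a change of functional. The other basis set returns a 1.6 kcal/mol barrier in electronic energy above the separated molecules at B3LYP-D3(BJ)/6-31G(d)//B3LYP-D3(BJ)/def2-SVP in the gas phase. Going from B3LYP-D3(BJ)/def2-SVP to B3LYP-D3(BJ)/6-31G(d)//B3LYP-D3(BJ)/def2-SVP, in electronic energy in the gas phase, raises the barrier, counted from the separated molecules, by 1.5 kcal/mol. The same single points also carry a 14.0 kcal/mol barrier in electronic energy above the complex of the two partners at B3LYP-D3(BJ)/6-31G(d)//B3LYP-D3(BJ)/def2-SVP in the gas phase. For the step as a whole, they carry a -46.7 kcal/mol reaction energy in electronic energy between the separate, relaxed molecules of the two sides at B3LYP-D3(BJ)/6-31G(d)//B3LYP-D3(BJ)/def2-SVP in the gas phase.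

The remaining level keeps the basis set of the geometry and has another functional. Its single points yield a 4.3 kcal/mol barrier in electronic energy above the separated molecules at ωB97X-D/def2-SVP//B3LYP-D3(BJ)/def2-SVP in the gas phase. Going from B3LYP-D3(BJ)/def2-SVP to ωB97X-D/def2-SVP//B3LYP-D3(BJ)/def2-SVP, in electronic energy in the gas phase, raises the barrier, counted from the separated molecules, by 4.1 kcal/mol. For the step as a whole, the same single points carry a -48.2 kcal/mol reaction energy in electronic energy between the separate, relaxed molecules of the two sides at ωB97X-D/def2-SVP//B3LYP-D3(BJ)/def2-SVP in the gas phase.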